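The case under discussion is the reaction `CC(=O)N(C)[C:5]1=[CH:9][CH2:7][S:2](=O)(=O)[C:3]1(C)C>>CC(=O)N(C)[C:5]([CH:9]=[CH2:7])=[C:3](C)C.O=[S:2]=O`. The reactant, `CC(=O)N(C)[C:5]1=[CH:9][CH2:7][S:2](=O)(=O)[C:3]1(C)C`, is a five-membered ring of one sulfur atom and four carbon atoms. S2 carries two oxo groups and is bonded to the ring carbons C7 and C3. C7 is a methylene carbon, and it is linked to C9, which bears one hydrogen. C3 bears two methyl groups and is linked to C5. C5 is doubly bonded to C9 and carries the ring's only other substituent, a nitrogen with one methyl group and one acetyl group. That nitrogen group stays on C5 in the product `C=CC(=C(C)C)N(C)C(C)=O`.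

Comparing the two sides, C7-S2 and C3-S2 break, and S2 leaves with its two oxygen atoms as `O=S=O`. C7-C9 rises to a double bond, C5-C3 rises to a double bond, and C9-C5 drops to a single bond. As drawn, from left to right, this step is a cheletropic loss of sulfur dioxide from a 3-sulfolene to a diene.

The path between these structures crosses a saddle point, and one saddle point can be quoted as several different barriers. How high is it? From which point is the climb counted? What do other levels of theory give for the same structures?

Unless something else is named, barriers are counted from the reactant at its lowest located minimum and given in electronic energy, in the gas phase, at ωB97M-V/def2-TZVP//B3LYP-D3(BJ)/def2-SVP. The loss of sulfur dioxide faces a barrier that comes to 33.5 kcal/mol in electronic energy above the reactant at its lowest located minimum at ωB97M-V/def2-TZVP//B3LYP-D3(BJ)/def2-SVP in the gas phase.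

The starting point comes first. The reactant is one molecule, so the question of separated partners does not arise. The minimum at the reactant end of the path is a starting point of its own. The same saddle point carries a barrier that comes to 32.7 kcal/mol in electronic energy above the minimum at the reactant end of the path at ωB97M-V/def2-TZVP//B3LYP-D3(BJ)/def2-SVP in the gas phase.

Now the level of theory, with the structures left untouched. What does each level give? With the saddle point and the minima on both sides kept as optimised at B3LYP-D3(BJ)/def2-SVP, the barrier in electronic energy above the reactant at its lowest located minimum in the gas phase comes to 19.9 kcal/mol at B3LYP-D3(BJ)/def2-SVP, 24.3 kcal/mol at B3LYP-D3(BJ)/def2-TZVP, 31.0 kcal/mol at M06-2X/def2-TZVP, 29.7 kcal/mol at ωB97X-D/6-311+G(d,p) and 33.5 kcal/mol at ωB97M-V/def2-TZVP.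

Three comparisons come next, one at a time. The first comparison stays within one functional: from B3LYP-D3(BJ)/def2-SVP to B3LYP-D3(BJ)/def2-TZVP//B3LYP-D3(BJ)/def2-SVP the barrier, counted from the reactant at its lowest located minimum, rises by 4.4 kcal/mol; both barriers are in electronic energy in the gas phase. A change of functional and basis set forms the second comparison: from B3LYP-D3(BJ)/def2-SVP to M06-2X/def2-TZVP//B3LYP-D3(BJ)/def2-SVP the barrier, counted from the reactant at its lowest located minimum, rises by 11.1 kcal/mol; both barriers are in electronic energy in the gas phase. The third comparison has the same form: from B3LYP-D3(BJ)/def2-SVP to ωB97X-D/6-311+G(d,p)//B3LYP-D3(BJ)/def2-SVP the barrier, counted from the reactant at its lowest located minimum, rises by 9.8 kcal/mol; both barriers are in electronic energy in the gas phase.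

Where does the step lead, once the diene and sulfur dioxide have formed? The step carries a reaction energy of 0.2 kcal/mol in electronic energy between the minima at the two ends of the path at B3LYP-D3(BJ)/def2-SVP in the gas phase. The path closes with a reaction energy of 12.8 kcal/mol in electronic energy between the minima at the two ends of the path at ωB97M-V/def2-TZVP//B3LYP-D3(BJ)/def2-SVP in the gas phase.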